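The bonds to be made and broken are read from the labelled reaction `COC[C@@H](C)[CH:1]=[O+:4][BH-:3](C)C>>COC[C@@H](C)[CH2:1][O:4][B:3](C)C`: H3-C1 is new on the right, and B3-H3 is gone. As drawn, from left to right, this step is a hydride shift from boron to carbon in the Lewis adduct of a borane and a carbonyl compound. The left side is one molecule, `COC[C@@H](C)[CH:1]=[O+:4][BH-:3](C)C`, an aldehyde whose carbonyl oxygen O4 is bonded to the boron atom B3 of dimethylborane. As drawn, O4 has a formal positive charge and B3 a formal negative charge. B3 carries H3 and two methyl groups. C1 is the carbonyl carbon, and the chain on it begins at a stereocentre bearing a methyl group and ends, through a methylene group, in a methoxy group. The right side is again one molecule, `COC[C@@H](C)[CH2:1][O:4][B:3](C)C`, a borinic ester with no formal charge on any atom. C1 is now a methylene carbon carrying the former H3, and C1-O4 drops to a single bond. C1 and B3 are bonded to O4 on both sides and to each other on neither, so O4 stands between the two atoms that H3 is bonded to. C1 has three neighbours on the left and four on the right; B3 has four on the left and three on the right. The level is B3LYP-D3(BJ)/def2-SVP in the gas phase, for geometries and harmonic frequencies too; for both reaction energies the reactant side's energy is taken off the product side's: a difference between the reactant and the product, each at its lowest located minimum; the class is one in which one molecule becomes another; 298.15 K, every species an ideal gas at 1 atm. The correction of this step is +3.7 kcal/mol: its reaction energy is -46.1 kcal/mol in electronic energy and -42.4 kcal/mol in free energy. +1.4 kcal/mol is the entropy term by itself: with the count of molecules unchanged, translation carries over and rotation nearly so; the rest of the correction, +2.3 kcal/mol, is zero-point energy and thermal enthalpy. Over 14,077 computed steps of every class in which one molecule becomes another (up to 26 non-hydrogen atoms), 0.0 kcal/mol is the median correction, and from -1.7 kcal/mol to +2.8 kcal/mol lie four in five; without a class to go by, the estimate is the electronic reaction energy itself, give or take 2.8 kcal/mol. The 253 steps counted for this class have their median correction at +2.8 kcal/mol, and four in five of the corrections lie between +1.7 kcal/mol and +3.7 kcal/mol; this step lies at the upper end of that range. To estimate the reaction energy in free energy of a further step of this class, add 2.8 kcal/mol to its electronic reaction energy and allow 1.1 kcal/mol, that range's farthest reach from its median; what the margin covers is the correction's spread, not the error of a reaction energy. This step by the coarser rule: -46.1 kcal/mol unchanged, against -42.4 kcal/mol from the calculation, a gap of 3.7 kcal/mol, outside that rule's margin of 2.8 kcal/mol. By the class's rule the estimate is -46.1 kcal/mol plus 2.8 kcal/mol, or -43.3 kcal/mol: a gap of 0.9 kcal/mol to the computed -42.4 kcal/mol, inside that rule's margin of 1.1 kcal/mol; here the class's rule comes nearer.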